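Student: If a paper quotes a barrier for this ring closure, how does that number depend on the level of theory behind it?

Tutor: Let us look at the bonds before any energy. The step is `C[c:3]1[cH:1][c:9](N)[nH][c:2]1C>>C[C:3]1=[CH:1][C@@:9]2(N)N[C@@:2]12C`. One bond has to be made, C9-C2, and it forms between the two ring carbons that flank the ring nitrogen. The reactant `C[c:3]1[cH:1][c:9](N)[nH][c:2]1C` is a five-membered ring with an amino group on C9, a methyl group on C2 and another methyl group on C3. C9 and C2 are both already attached to the nitrogen, so joining them creates a three-membered ring made of C9, C2 and that nitrogen. The same new bond also closes a four-membered ring through C9, C1, C3 and C2. The product `C[C:3]1=[CH:1][C@@:9]2(N)N[C@@:2]12C` is therefore bicyclic, with the two small rings sharing the C9-C2 edge.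

The remaining bonds of the carbon frame have to adjust. C9-C1 drops to a single bond. C2-C3 drops to a single bond as well. C3-C1 rises to a double bond, and it is the only carbon-carbon double bond drawn in the product. No bond of the drawn skeleton is broken.

That leaves the questions you are really asking. How high is the saddle point above the reactant? What does each level give when the structures themselves are kept as they were optimised? And what does the dispersion term do to the number?

We need a convention before any energy is quoted: the level is B3LYP-D3(BJ)/def2-SVP in the gas phase and the energies are given in electronic energy, unless something else is named; a barrier is counted from the minimum at the reactant end of the path. Every other level here is a single point on those optimised structures.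

With this settled, the barrier can be taken through the four levels in turn: with the saddle point and the minima on both sides kept as optimised at B3LYP-D3(BJ)/def2-SVP, the barrier in electronic energy above the minimum at the reactant end of the path in the gas phase comes to 93.5 kcal/mol at B3LYP-D3(BJ)/def2-SVP, 93.8 kcal/mol at B3LYP/def2-SVP, 92.1 kcal/mol at M06-2X/def2-TZVP and 91.4 kcal/mol at ωB97M-V/def2-TZVP.

Take the two levels that share the basis set of the geometry. They differ only by the dispersion term, and at B3LYP-D3(BJ)/def2-SVP, in electronic energy, the D3(BJ) dispersion term moves the barrier, counted from the minimum at the reactant end of the path, by 0.4 kcal/mol, which counts as about the same.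

Next comes the step to the other basis set with another functional, where in electronic energy in the gas phase, the change from B3LYP-D3(BJ)/def2-SVP to M06-2X/def2-TZVP//B3LYP-D3(BJ)/def2-SVP lowers the barrier, counted from the minimum at the reactant end of the path, by 1.4 kcal/mol.

For the last level of the series, in electronic energy in the gas phase, the change from B3LYP-D3(BJ)/def2-SVP to ωB97M-V/def2-TZVP//B3LYP-D3(BJ)/def2-SVP lowers the barrier, counted from the minimum at the reactant end of the path, by 2.0 kcal/mol.

You may also ask where the product minimum lies relative to the reactant minimum. At the geometry's own level the calculation finds a reaction energy in electronic energy between the minima at the two ends of the path at B3LYP-D3(BJ)/def2-SVP in the gas phase that comes to 77.5 kcal/mol. The single points for the same pair of minima yield a reaction energy in electronic energy between the minima at the two ends of the path at M06-2X/def2-TZVP//B3LYP-D3(BJ)/def2-SVP in the gas phase that comes to 72.2 kcal/mol. The remaining level of the series returns a reaction energy in electronic energy between the minima at the two ends of the path at ωB97M-V/def2-TZVP//B3LYP-D3(BJ)/def2-SVP in the gas phase that comes to 70.9 kcal/mol.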